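Start with the groups around the reacting atoms in `COC(=O)[C@:9]12[C@@H]3C[C@@H]3[C@H:3]([CH:7]=[CH:2]1)[O:4][C:6]2=O`. C9 carries a methyl ester group and is bonded to the lactone carbonyl carbon C6, to the alkene carbon C2 and to one carbon of a fused cyclopropane. C3 carries one hydrogen and is bonded to the ring oxygen O4, to the alkene carbon C7 and to the other ring-fusion carbon of the cyclopropane. O4 and C6 make up a two-atom bridge across a six-membered ring.

Which bonds must change to reach `COC(=O)[C:9]1=[CH:2][CH:7]=[CH:3][C@H]2C[C@@H]12` and `O=[C:6]=[O:4]`? C9-C6 breaks and C3-O4 breaks. C9-C2 rises to a double bond and C7-C3 rises to a double bond. C2-C7 drops to a single bond. O4-C6 rises to a double bond. The cyclopropane stays in the product.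

How high should the climb be? The forecaster reasoned that a six-electron cycloreversion should keep the barrier from being extreme. It reasoned that two strong single bonds are given up, and that the departing fragment would gain its stability only near the end. The forecaster thought the ester group on C9 could conjugate with the developing double bond and should ease the step. The fused three-membered ring was expected to help as well.

How much energy should be released? The forecaster expected the stable triatomic and the new conjugation of diene and ester to make the step exothermic. It reasoned that two sigma bonds are traded for a net gain of two pi bonds, and that the retained cyclopropane would limit the release.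

A convention is needed here: energies are given in electronic energy at ωB97M-V/def2-TZVP//B3LYP-D3(BJ)/def2-SVP in the gas phase, unless something else is named, and a barrier is counted from the reactant at its lowest located minimum. For the transition state, in which the methyl ester's carbonyl group is s-cis to the developing C9-C2 double bond, the calculation gives a barrier of 26.1 kcal/mol in electronic energy above the reactant at its lowest located minimum at ωB97M-V/def2-TZVP//B3LYP-D3(BJ)/def2-SVP in the gas phase. On the height of the climb, the blind forecast of 32.0 kcal/mol for the barrier in electronic energy above the reactant at its lowest located minimum at ωB97M-V/def2-TZVP//B3LYP-D3(BJ)/def2-SVP in the gas phase came out 5.9 kcal/mol too high.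

What does the step give back? The calculation gives a reaction energy of -14.4 kcal/mol in electronic energy between the separate, relaxed molecules of the two sides at ωB97M-V/def2-TZVP//B3LYP-D3(BJ)/def2-SVP in the gas phase. On this quantity, the blind forecast of -12.0 kcal/mol for the reaction energy in electronic energy between the separate, relaxed molecules of the two sides at ωB97M-V/def2-TZVP//B3LYP-D3(BJ)/def2-SVP in the gas phase came out 2.4 kcal/mol too high.

Does the starting point of the count matter? The calculation also gives a barrier of 26.1 kcal/mol in electronic energy above the minimum at the reactant end of the path at ωB97M-V/def2-TZVP//B3LYP-D3(BJ)/def2-SVP in the gas phase.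

What do other levels make of the same geometry? By the calculation, the same saddle point gives a barrier in electronic energy above the reactant at its lowest located minimum in the gas phase of 19.8 kcal/mol at B3LYP-D3(BJ)/def2-SVP, 19.6 kcal/mol at B3LYP/6-31G(d), 19.1 kcal/mol at B3LYP-D3(BJ)/6-31G(d), 24.6 kcal/mol at PBE0-D3(BJ)/def2-SVP and 26.1 kcal/mol at ωB97M-V/def2-TZVP. Against the geometry's own level, going from B3LYP-D3(BJ)/def2-SVP to B3LYP/6-31G(d)//B3LYP-D3(BJ)/def2-SVP, in electronic energy in the gas phase, moves the barrier by 0.2 kcal/mol, which counts as about the same. Likewise, going from B3LYP-D3(BJ)/def2-SVP to B3LYP-D3(BJ)/6-31G(d)//B3LYP-D3(BJ)/def2-SVP, in electronic energy in the gas phase, moves the barrier by 0.7 kcal/mol, which counts as about the same. With the other functional, going from B3LYP-D3(BJ)/def2-SVP to PBE0-D3(BJ)/def2-SVP//B3LYP-D3(BJ)/def2-SVP, in electronic energy in the gas phase, raises the barrier by 4.8 kcal/mol.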